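`O=[N+]([O-])c1ccc([N:8]=[N+:2]=[N-:7])cc1.O=C1NC(=O)[CH:5]=[CH:1]1`

The bonds to make are N8-C1 and N7-C5, and the reaction as drawn is `O=[N+]([O-])c1ccc([N:8]=[N+:2]=[N-:7])cc1.O=C1NC(=O)[CH:5]=[CH:1]1>>O=C1NC(=O)[C@@H:5]2[N:7]=[N:2][N:8](c3ccc([N+](=O)[O-])cc3)[C@H:1]12`. The step drawn here, read from left to right, is a 1,3-dipolar cycloaddition of an azide to an alkene. Partner A is `[N-:7]=[N+:2]=[N:8]c1ccc([N+](=O)[O-])cc1`, which bears N2, N7 and N8, and partner B is `O=C1[CH:1]=[CH:5]C(=O)N1`, which bears C1 and C5.

Start with what sits where. In partner A, N8 carries a benzene ring with a nitro group at the opposite ring position, N7 is the bare end of the nitrogen chain, and N2 stands between them. In partner B, C1 and C5 are the two alkene carbons of a five-membered ring, and each of them carries a carbonyl group. Nothing is drawn as breaking outright: C1-C5 drops to a single bond, and N8-N2 drops to a single bond. In the product, N8, N2, N7, C5 and C1 make a new five-membered ring fused onto the old one, with the aryl group still on N8.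

Are both new bonds made in one move, or does the system stop somewhere on the way? And how far along is the saddle point? The optimised saddle point has N8-C1 at 2.08 Å and N7-C5 at 2.14 Å at the transition state. The finished ring has an N8-C1 distance of 1.46 Å at the product end of the path and an N7-C5 distance of 1.48 Å.

The bond orders are of Wiberg's kind, in the IAO basis and the charges are IAO charges, at B3LYP-D3(BJ)/def2-SVP. In those terms, the bond order of N8-C1 at the transition state, 0.35, and that of N7-C5, 0.36, are about the same. Along the path N7-C5 and N8-C1 change together, and along the path the bonds change in one stage. What of the bonds being given up? The same structure has a C1-C5 bond order of 1.46 at the transition state and an N8-N2 bond order of 1.39. Where does that put the saddle point on the road from starting materials to product? The two forming bonds have made 36% of their change in bond order on average, and this is an early transition state.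

Which partner gives electrons to which? Comparing the frontier orbitals across the pair, the gap from the HOMO of partner B to the LUMO of partner A at B3LYP-D3(BJ)/def2-SVP, 4.9 eV, is larger than the gap from the HOMO of partner A to the LUMO of partner B at B3LYP-D3(BJ)/def2-SVP, 4.3 eV.

What does it cost to bend each partner into shape, and what comes back? Unless something else is named, an energy here is an electronic energy at ωB97M-V/def2-TZVP on geometries from B3LYP-D3(BJ)/def2-SVP in the gas phase and a barrier is counted from the separated molecules. For the bending, the electronic distortion energy of partner B at B3LYP-D3(BJ)/def2-SVP in the gas phase, 7.3 kcal/mol, is smaller than that of partner A, 21.0 kcal/mol. Set against that cost is an electronic interaction energy of -18.7 kcal/mol between the two distorted partners at the transition state at B3LYP-D3(BJ)/def2-SVP in the gas phase.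

How high is the climb for the whole step? The calculation gives a barrier of 16.4 kcal/mol above the separated molecules, in electronic energy at ωB97M-V/def2-TZVP//B3LYP-D3(BJ)/def2-SVP in the gas phase.

And where does the step end? The computed balance is a reaction energy that comes to -28.8 kcal/mol between the separate, relaxed molecules of the two sides, in electronic energy at ωB97M-V/def2-TZVP//B3LYP-D3(BJ)/def2-SVP in the gas phase.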